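As drawn, `CC1([C@H]2[C@]([C@](C1)(C=O)C)(O)[C@H]([CH:9]=[O:2])[C@H](C)C[C@@H]2OC(=O)C)C.c1ccc(N2[C:5]N3C(=N2)CCC3)cc1.CO>>C1c2n[n+](-c3ccccc3)[c:5](n2CC1)[C@H:9]([C@@H]1[C@@H](C[C@H](OC(=O)C)[C@@H]2[C@]1([C@](C)(CC2(C)C)C=O)O)C)[O-:2].CO` places the aldehyde carbon C9 of the substrate on a ring carbon flanked by a methyl-bearing carbon and a carbon bearing a hydroxyl group. A second aldehyde group stands on a carbon bonded to that hydroxyl-bearing carbon, and it carries no label in the reaction. C5 of the phenyltriazolylidene lies in a five-membered ring between two nitrogens. One of these nitrogens bears the phenyl group, and the other is shared with a second five-membered ring.

The change drawn is an addition of an N-heterocyclic carbene to an aldehyde, with methanol beside the oxygen.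

Between reactants and product one bond forms, C9-C5, and C9-O2 drops to a single bond. The product bears a formal negative charge on O2 and a formal positive charge on the ring nitrogen that carries the phenyl group.

The forecaster reasoned that charge separation would be the main cost, with nothing in the gas phase to stabilise the developing charges. It reasoned that the neighbouring hydroxyl group and the methanol should ease the negative charge on O2 through weak contacts of their hydrogens. The forecaster expected some resistance between the phenyl-bearing partner and the branched carbon next to C9. The forecaster expected the weak contacts to lower the barrier and to let the new bond form at a separation between a finished single bond and the contact distance.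

Now the transition state. The computed structure has C9-C5 of length 2.05 Å in the transition state. The forecast of 2.05 Å for C9-C5 is exactly the calculated value.

How far have the two bonds changed there? The bond orders are Wiberg's, computed with GFN2-xTB. The calculation finds a bond order of 0.40 for C9-C5 at the transition state, beside a bond order of 1.57 for C9-O2. For comparison, the new bond appears with C9-C5 of length 1.51 Å in the path's last minimum.

What remains is the energy. Barriers start from the minimum at the start of the path, in gas-phase electronic energy; at the reactant end the molecules form a single complex. The neural network potential OrbMol v2 produced both geometries and energies. The potential imitates ωB97M-V in def2-TZVPD. Electronic energies were corrected by a small network taught on related steps at the potential's target DFT level. The climb comes out as a 12.6 kcal/mol barrier. The blind guess of 11.0 kcal/mol for the barrier lies 1.6 kcal/mol under the calculated value. The balance of the step is a 2.1 kcal/mol reaction energy, from the first minimum to the last, where the products remain together as one complex. The start is one located arrangement of the partners, in one conformer, which need not be the lowest. A hydrogen bond that is not drawn joins a hydroxyl hydrogen of the methanol to O2 at all three points.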